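In `C[c:4]1[n:7][n:5][n:6](-c2ccc(Cl)cc2)[n:8]1`, C4 bears a methyl group and N6 a para-chlorophenyl group. The ring holds five atoms: one carbon and four nitrogens.

What links the two substituted atoms? On one side stands a single atom, N8, bonded to both C4 and N6. On the other side stands a pair of atoms: N7 is bonded to C4, N5 is bonded to N6, and N7 and N5 are bonded to each other. None of these three nitrogens bears a substituent.

What does the step look like as drawn? It is `C[c:4]1[n:7][n:5][n:6](-c2ccc(Cl)cc2)[n:8]1>>C[C:4]#[N+:8][N-:6]c1ccc(Cl)cc1.[N:7]#[N:5]`.

As drawn, from left to right, this step is a loss of dinitrogen from a 2,5-disubstituted tetrazole to a nitrile imine.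

Which ring bonds are lost? C4-N7 breaks and N6-N5 breaks. These two bonds are the ones that tie N7 and N5 to the rest of the ring. The two atoms leave bonded to each other, as `[N:7]#[N:5]`, and the product draws N5-N7 as a triple bond.

What remains of the ring? An open chain, `C[C:4]#[N+:8][N-:6]c1ccc(Cl)cc1`, in which the ring is gone. The new feature at one end is C4-N8, drawn as a triple bond, with a formal positive charge on N8. The new feature at the other end is a formal negative charge on N6, which stays joined to N8.

What happens to the two substituents? The methyl group stays on C4 and the para-chlorophenyl group stays on N6, at the two ends of the chain.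

Geometries from B3LYP-D3(BJ)/def2-SVP; on them electronic energies in the gas phase, barriers from the minimum at the reactant end of the path. From B3LYP-D3(BJ)/def2-SVP to B3LYP-D3(BJ)/def2-TZVP this step's barrier goes from 38.7 kcal/mol to 35.3 kcal/mol: by -3.4 kcal/mol. Among the 40 steps of its class computed alike the median move is -3.4 kcal/mol; between -3.6 kcal/mol and -3.3 kcal/mol lie eight of ten: this step lies inside that span. Add the class's median to a barrier at B3LYP-D3(BJ)/def2-SVP: in eight of ten or more of these steps the sum lay within 0.2 kcal/mol of the barrier at B3LYP-D3(BJ)/def2-TZVP; on a next step of the class allow for as much. For this step the sum is 35.3 kcal/mol and the barrier at B3LYP-D3(BJ)/def2-TZVP 35.3 kcal/mol: 0.0 kcal/mol apart, within the allowance.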